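What sits on this ring? Look at `CC(C)O[C:6]1=[C:5](Cl)[CH2:4][N:7]=[N:9][CH2:1]1` and read it off atom by atom, as you would at the board. The ring has six atoms. C6 carries the isopropoxy group through its oxygen, and its neighbour C5 carries a chlorine; these two carbons are joined by a double bond. Next to C6 stands the methylene C1, and next to C5 stands the methylene C4. C1 is bonded to N9, C4 is bonded to N7, and N7 and N9 are joined by a double bond. So each nitrogen hangs on a methylene, and each methylene hangs on a substituted alkene carbon, with oxygen on one side of the ring and chlorine on the other.

Now see what the step does to all this: `CC(C)O[C:6]1=[C:5](Cl)[CH2:4][N:7]=[N:9][CH2:1]1>>CC(C)O[C:6]([C:5](Cl)=[CH2:4])=[CH2:1].[N:7]#[N:9]`. As drawn, from left to right, this step is a retro-Diels-Alder loss of dinitrogen from a 3,6-dihydropyridazine to a diene.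

What has to change? C4-N7 breaks and C1-N9 breaks, and N9-N7 rises to a triple bond. C4-C5 rises to a double bond, C6-C1 rises to a double bond, and C5-C6 drops to a single bond. Check this on the right-hand side of the arrow: the chlorine stays on C5 and the isopropoxy group stays on C6 in `C=C(Cl)C(=C)OC(C)C`, and the nitrogens leave as `N#N`.

Before any number comes in, what would you expect from the structures alone? The forecaster reasoned that the stability of the new triple bond should make the loss of dinitrogen strongly favourable. It concluded that the transition state should lie early, with only partial stretching of the two breaking bonds and the ring still recognisably intact. The forecaster inferred a figure for the barrier from the same argument.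

What about the two unequal halves of the ring? The forecaster pictured a carbon fragment that would take on some positive, allyl-cation-like character as the nitrogen pair departed. It reasoned that the alkoxy oxygen should donate strongly into a positive centre beside it (a mistake for a charge left at C1, since the oxygen then sits on the middle carbon of the allyl unit and cannot donate into that charge), and that chlorine should be a weaker donor that would also withdraw inductively. It concluded that C1-N9 should lengthen first and that C4-N7 would catch up on the descent. It expected no separate intermediate, and it thought the path would run in one continuous stage through one transition state.

Now walk along the path from the reactant end. Two conventions come along. Barriers are counted from the minimum at the reactant end of the path; unless something else is named they are given in electronic energy, in the gas phase, at B3LYP-D3(BJ)/def2-SVP. In the same way, the bond orders are of Wiberg's kind, in the IAO basis.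

What is there to look at? The two carbon-nitrogen bonds that must break, their lengths and their bond orders. 1% into the stretch of the path in which the bonds change, the electronic energy at B3LYP-D3(BJ)/def2-SVP in the gas phase stands at 4.2 kcal/mol above the minimum at the reactant end of the path; C4-N7 is 1.54 Å long (bond order 0.91), C1-N9 is 1.56 Å long (0.90).

Keep your eye on those two bonds and go on to the top of the climb. How high is it? The calculation gives a 10.9 kcal/mol barrier in electronic energy above the minimum at the reactant end of the path at B3LYP-D3(BJ)/def2-SVP in the gas phase. Beside it stands a 13.5 kcal/mol barrier in electronic energy above the minimum at the reactant end of the path at ωB97M-V/def2-TZVP//B3LYP-D3(BJ)/def2-SVP in the gas phase. As for the height, the blind forecast of 30.0 kcal/mol for the barrier in electronic energy above the minimum at the reactant end of the path at B3LYP-D3(BJ)/def2-SVP in the gas phase was 19.1 kcal/mol too high.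

Where on the path does that top lie? The transition state comes at 28% of the stretch of the path in which the bonds change. What do the two bonds look like there? 28% into the stretch of the path in which the bonds change, the electronic energy at B3LYP-D3(BJ)/def2-SVP in the gas phase stands at 10.9 kcal/mol above the minimum at the reactant end of the path; C4-N7 is 1.77 Å long (bond order 0.63), C1-N9 is 1.87 Å long (0.58). As to the position of the saddle point, the blind forecast that the transition state would be early holds: judged by how far the bond changes have come, the transition state is early.

Do the two bonds change together or one after the other? C1-N9 is half changed at 34% of the stretch of the path in which the bonds change, and C4-N7 is half changed at 38% of that stretch. The blind forecast that C1-N9 would change before C4-N7 along the path stays open: the calculation does not settle it. On the shape of the path, the forecast that the path would run in one stage holds: along the path the bonds change in one stage.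

Now look at the same two bonds on the other side of the top. 75% into the stretch of the path in which the bonds change, the electronic energy at B3LYP-D3(BJ)/def2-SVP in the gas phase stands at 13.4 kcal/mol below the minimum at the reactant end of the path; C4-N7 is 2.28 Å long (bond order 0.11), C1-N9 is 2.32 Å long (0.11). The point at 75% of that stretch is not the path's end: its energy stands 21.4 kcal/mol above the minimum at the product end of the path. The step comes with a reaction energy of -34.8 kcal/mol in electronic energy between the minima at the two ends of the path at B3LYP-D3(BJ)/def2-SVP in the gas phase.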